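`C[Si](C)(C)O[C@@H:9]1[CH:3]=[CH:7][S:8]1`

S8-C9 is the bond that has to break in `C[Si](C)(C)O[C@@H:9]1[CH:3]=[CH:7][S:8]1>>C[Si](C)(C)O/[CH:9]=[CH:3]/[CH:7]=[S:8]`, and the bonds to be made are two new double bonds between atoms already linked.

The step drawn here, read from left to right, is a four-electron ring opening of a 2H-thiete.

The reactant is a four-membered ring of S8, C7, C3 and C9, with a double bond between C3 and C7. C9 is the saturated ring carbon, a stereocentre as drawn: it is bonded to S8 and C3 and carries one hydrogen and a trimethylsilyloxy group, attached through oxygen. S8 bears nothing beyond C7 and C9. Once S8-C9 breaks, the ring is gone and the product is an open chain. C7-C3 drops to a single bond. S8-C7 rises to a double bond, and S8 now ends the chain. C3-C9 rises to a double bond, drawn with the oxygen on C9 trans to C7.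

Counted from the reactant at its lowest located minimum: electronic energies, gas phase, geometries from B3LYP-D3(BJ)/def2-SVP throughout. This step's barrier is 6.8 kcal/mol at B3LYP/def2-SVP and 7.0 kcal/mol at B3LYP-D3(BJ)/def2-SVP: it moves by +0.2 kcal/mol. The moves of 106 steps computed alike in its class have the median +0.2 kcal/mol; the middle eight tenths reach from -0.5 kcal/mol to +0.7 kcal/mol: this step lies inside that span. At +0.2 kcal/mol the class's median move adds little, so the allowance matters most; for a next step computed alike expect the barrier at B3LYP-D3(BJ)/def2-SVP within 0.7 kcal/mol of its barrier at B3LYP/def2-SVP plus the class's median: for eight of ten or more of the counted steps the allowance was enough. If nothing is added, this step's barrier at B3LYP/def2-SVP is 0.2 kcal/mol off the one at B3LYP-D3(BJ)/def2-SVP; the class's median added gives a sum of 7.0 kcal/mol, 0.0 kcal/mol away: within the allowance. This step is itself among the 106 steps counted.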